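On seeing the two structures, the forecaster thought of a dipole adding across a triple bond in a single act. Before that reasoning is retold, what has to be known is who the players are: partner A is `CC(=O)[CH:4]=[N+:2]=[N-:3]`, which bears N2, N3 and C4, and partner B is `N#C[C:6]#[C:8]C#N`, which bears C6 and C8. As drawn, C4 carries the acetyl group and one hydrogen, N2 sits between C4 and N3, and each of the two alkyne carbons carries a cyano group. In the product `CC(=O)[C@H:4]1[N:2]=[N:3][C:8](C#N)=[C:6]1C#N` these five atoms make up a ring. C4-C6 forms, and N3-C8 forms as well.

The forecaster reasoned that the acetyl group should take some nucleophilic power away from the diazo carbon. It reasoned that the two cyano groups should make the alkyne an exceptionally willing taker of electrons. The forecaster concluded that the filled orbital of the dipole would push into the empty orbital of the alkyne. The diazo carbon was thought to be the nucleophilic end and the terminal nitrogen the less reactive one, so the carbon-carbon contact was expected to be the shorter of the two at the saddle point. The forecaster argued that the polar cyano groups would stabilise the preformed complex, and that this would add something to the climb out of it. A strongly activated alkyne should nevertheless keep that climb small, in the forecaster's view. The forecaster inferred that a small climb and a strongly energy-releasing ring closure would place the saddle point near the reactants, and that both new bonds would still be long there.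

What does a sceptic ask first? Geometry, before any energy. How close has the diazo carbon come to its alkyne carbon? The optimised saddle point, whose reacting atoms form a ring of five atoms and whose acetyl carbonyl is s-cis to the C4-N2 bond, has C4-C6 measuring 2.15 Å at the transition state, to be set beside C4-C6 measuring 1.49 Å at the product end of the path. On this distance, the blind forecast of 2.25 Å for C4-C6 at the transition state was 0.10 Å too long, which counts as a hit. And the nitrogen end? There the same structure shows N3-C8 measuring 2.29 Å, against N3-C8 measuring 1.43 Å at the product end of the path. The blind forecast of 2.55 Å for N3-C8 at the transition state was 0.26 Å too long.

Distances alone do not say how much bonding there is, and a bond order means nothing until its definition is fixed: bond orders are Wiberg bond orders in the IAO basis and charges are IAO charges, at B3LYP-D3(BJ)/def2-SVP. With that settled, the calculation finds a bond order of 0.36 for C4-C6 at the transition state and a bond order of 0.26 for N3-C8. How far is that on the scale of the finished ring? C4-C6 has covered 35% of the way to its product bond order, and N3-C8 has covered 23% of the way to its product bond order. As a single figure, on average the two forming bonds stand at 29% of their change in bond order. Where on the path, then, does the saddle point lie? The blind forecast that the transition state would be early holds: the transition state is early.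

Has charge moved between the two molecules? In the computed structure partner A has given up 0.25 e of charge at the transition state, and partner B has taken up 0.25 e of charge at the transition state.

The remaining question is the height of the climb, and a height needs a zero and a method before it can be read. For what comes next, barriers are counted from the complex of the two partners; unless something else is named they are given in electronic energy, in the gas phase, at ωB97M-V/def2-TZVP//B3LYP-D3(BJ)/def2-SVP. What does bending the two molecules cost, and what does their contact give back? The 18.2 kcal/mol of electronic energy to distort partner A, the 15.2 kcal/mol of electronic energy to distort partner B and the electronic interaction energy of -21.5 kcal/mol between them add up to the barrier of 11.9 kcal/mol in electronic energy above the separated molecules at B3LYP-D3(BJ)/def2-SVP in the gas phase. That figure has its own starting point and its own method. What lies at the far end of the path? The ring closure comes with a reaction energy in electronic energy between the minima at the two ends of the path at ωB97M-V/def2-TZVP//B3LYP-D3(BJ)/def2-SVP in the gas phase that comes to -41.2 kcal/mol. From the complex, finally, the calculation arrives at a barrier in electronic energy above the complex of the two partners at ωB97M-V/def2-TZVP//B3LYP-D3(BJ)/def2-SVP in the gas phase that comes to 18.8 kcal/mol. Against that number, the blind forecast of 12.5 kcal/mol for the barrier in electronic energy above the complex of the two partners at ωB97M-V/def2-TZVP//B3LYP-D3(BJ)/def2-SVP in the gas phase was 6.3 kcal/mol too low.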